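On seeing `C=CNC(=C)OC` and `[H]/N=C(/CC=C)OC`, the forecaster thought of a shift of the vinyl carbon from nitrogen to the methylene carbon next door but one. The labelled reaction is `C=[CH:8][NH:2][C:1](OC)=[CH2:3]>>[H]/[N:2]=[C:1](\OC)[CH2:3][CH:8]=C`. Read off the drawings, C8-N2 breaks and C3-C8 forms. Alongside them C3-C1 drops to a single bond, and C1-N2 rises to a double bond.

What should the transition state look like? The forecaster pictured a ring of the four reacting atoms in which the migrating carbon would be partly bonded to both of its partners. It reasoned that such an arrangement would be geometrically awkward and electronically disfavoured.

What could make the climb easier? The forecaster argued that the nitrogen lone pair and the methoxy group would push electron density toward the methylene carbon. It thought that nitrogen could take up negative charge and that the migrating carbon could carry some positive character. The forecaster concluded that this separation of charge would ease the barrier, but that the awkward ring should keep the shift costly.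

Where should the transition state sit? The forecaster judged that the new carbon-carbon bond and the new carbon-nitrogen double bond should make the product the more stable side. It expected a central transition state, and it expected the forming bond to be the longer of the two partial bonds.

Bond orders (Wiberg, IAO basis) and IAO charges are ours, at B3LYP-D3(BJ)/def2-SVP on the geometries of the RGD1 data set. The saddle point and the energies are that set's own: electronic energies at B3LYP-D3/TZVP in the gas phase, each side as the set optimised it. The set assigned the saddle point to this reaction with a trained classifier, and it reports no path followed from it at a DFT level. In the set the step runs the other way round, from the side told here as the product; the barrier at the set's level is counted from the set's own energies of the saddle point and of the side told here as the reactant.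

How long are the two partial bonds? The optimised saddle point has C8-N2 at 1.61 Å at the transition state. For this bond, the forecast of 1.95 Å for C8-N2 is 0.34 Å longer than the calculated value. The other contact of the migrating carbon is C3-C8 at 1.81 Å. The forecast of 2.15 Å for C3-C8 is 0.34 Å longer than the calculated value.

How strongly is the migrating carbon bound on each side? The bond orders show C8-N2 with a bond order of 0.73 and C3-C8 with a bond order of 0.68. The two other ring bonds appear as C3-C1 with a bond order of 1.10 and C1-N2 with a bond order of 1.54.

How far has each bond come? As shares of the whole change, C8-N2 stands at 35% of its change in bond order, and C3-C8 stands at 66% of its change in bond order. At the transition state, C8-N2 is less advanced than C3-C8. Over both, the two forming and breaking bonds have made 50% of their change in bond order on average at the transition state. As to where the saddle point sits: the blind forecast that the transition state would be central holds: this is a central transition state.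

What do the energies say? The step comes with a reaction energy that comes to -8.2 kcal/mol. The way back meets a reverse barrier above the product that comes to 76.2 kcal/mol. In the forward direction the calculation finds a 68.0 kcal/mol barrier above the reactant. On that height, the blind forecast of 40.0 kcal/mol for the barrier lies 28.0 kcal/mol under the calculated value.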